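Question: for the shift of the acetyl group in `C/C=[N+](/[O-])C(C)=O` from nitrogen to carbon, giving `CC(=O)C(C)N=O`, what did a forecast made from the structures alone say about the transition state, and what does the calculation say?

The forecaster could see the two drawn structures, the list of bonds that change, and the method that was to be applied. It could see no energy, no distance and no bond order. The labelled reaction is `C[C:4](=O)/[N+:6]([O-:9])=[CH:3]\C>>C[C:4](=O)[CH:3](C)[N:6]=[O:9]`. In the reactant the carbonyl carbon C4 of the acetyl group is bonded to N6, which carries a formal positive charge. N6 is joined to O9, which carries a formal negative charge, and N6 is doubly bonded to C3. C3 bears a methyl group and a hydrogen atom. In the product C4 stands on C3, and N6 is singly bonded to C3 and doubly bonded to O9 with all formal charges gone. Two bonds therefore change their connectivity. C3-C4 forms. C4-N6 breaks. C3, C4 and N6 are the reacting atoms, and they make up a ring of three atoms at the transition state.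

The forecaster reasoned that the migrating carbonyl carbon would hang between the nitrogen and the carbon while it passes across. It thought that the charge-separated reactant should be poorly stabilised by its acetyl group, so the step should release energy. The forecaster held that the acetyl carbon should migrate readily, since its carbonyl oxygen could take up electron density during the passage. It also reasoned that the methyl group on the receiving carbon would help that carbon to accept the incoming group. Against these aids the forecaster assumed a geometric cost for the tight cyclic arrangement. From this balance it guessed its barrier. For the geometry, the forecaster expected the new bond to be still long and the old bond to be stretched only somewhat beyond a single bond. The forecaster argued that the release of energy and the reorganisation demanded of both ends would offset each other, so the saddle point should be central.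

Now the calculation, beginning with geometry. The calculation gives C4-N6 at 1.51 Å at the reactant end of the path and C3-C4 at 1.54 Å at the product end of the path. At the saddle point it finds C3-C4 at 2.03 Å and C4-N6 at 1.80 Å at the transition state. The stationary point has a single imaginary frequency of 531i cm-1, and along the path the bonds change in one stage.

How far the electrons have moved is the next question. As a convention, the bond orders are of Wiberg's kind, in the IAO basis and the charges are IAO charges, at B3LYP-D3(BJ)/def2-SVP. The calculation gives a C3-C4 bond order of 0.37 at the transition state and a C4-N6 bond order of 0.45. The two bonds that keep their atoms joined show an N6-O9 bond order of 1.52 and a C3-N6 bond order of 1.24. As an overall measure, on average the two forming and breaking bonds stand at 43% of their change in bond order. The calculation also gives a synchronicity of 0.89 at the transition state. The charge on the migrating carbon is 0.44 e on C4 at the reactant end of the path and 0.39 e on C4 at the transition state.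

Only now is the energy needed. As a convention, unless something else is named, an energy here is an electronic energy at ωB97M-V/def2-TZVP on geometries from B3LYP-D3(BJ)/def2-SVP in the gas phase, and a barrier is counted from the minimum at the reactant end of the path. The calculation gives a barrier of 43.7 kcal/mol in electronic energy above the minimum at the reactant end of the path at ωB97M-V/def2-TZVP//B3LYP-D3(BJ)/def2-SVP in the gas phase. For the whole step it gives a reaction energy of 2.5 kcal/mol in electronic energy between the minima at the two ends of the path at ωB97M-V/def2-TZVP//B3LYP-D3(BJ)/def2-SVP in the gas phase. The forecaster's guess that the step would release energy therefore does not hold at this level.

The verdicts follow item by item. On the new bond: the blind forecast of 2.05 Å for C3-C4 at the transition state came out 0.02 Å too long, which counts as a hit. On the old bond: the forecast of 1.80 Å for C4-N6 came out exactly right, which counts as a hit. On the place of the saddle point along the path: the blind forecast that the transition state would be central holds: the saddle point is central. On the height of the climb: the blind forecast of 28.0 kcal/mol for the barrier in electronic energy above the minimum at the reactant end of the path at ωB97M-V/def2-TZVP//B3LYP-D3(BJ)/def2-SVP in the gas phase came out 15.7 kcal/mol too low.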